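The nitrone `CC(=O)/[CH:6]=[N+:3](/C)[O-:2]` meets the alkyne `CCOC[C:5]#[CH:4]`. In the nitrone, C6 carries an acetyl group and a hydrogen and is double-bonded to N3. N3 bears a methyl group and a formal positive charge, and O2 on N3 has the formal negative charge and no further substituent. In the alkyne, C4 is the terminal carbon with its hydrogen, and C5 carries the ethoxymethyl group. So the four reacting atoms all differ: one carbon with an acetyl group, one bare oxygen, one carbon with a hydrogen, one carbon with an ether chain.

Which alkyne carbon goes to which end of the nitrone? There are two answers, and each makes two new bonds. The path named substituted carbon at carbon is `CC(=O)/[CH:6]=[N+:3](/C)[O-:2].CCOC[C:5]#[CH:4]>>CCOC[C:5]1=[CH:4][O:2][N:3](C)[C@@H:6]1C(C)=O`: C6-C5 forms and O2-C4 forms. The path named substituted carbon at oxygen is `CC(=O)/[CH:6]=[N+:3](/C)[O-:2].CCOC[C:5]#[CH:4]>>CCOC[C:5]1=[CH:4][C@@H:6](C(C)=O)[N:3](C)[O:2]1`: C6-C4 forms and O2-C5 forms. In each, C6-N3 drops to a single bond. Both products are rings of five atoms, with C4 and C5 joined by a double bond and N3 joined to O2 by a single bond.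

Which of the two should have the lower barrier? The forecaster reasoned that the acetyl group on C6 would concentrate the accepting orbital of the nitrone on that carbon, which is probably mistaken, as such a group spreads that orbital onto its own carbonyl. It reasoned that the alkyne's donating orbital should have its larger lobe on the unsubstituted C4. On the forecaster's premises, matching the large lobes should then join C6 to C4 and O2 to C5. The forecaster argued that C5 with its ethoxymethyl group would also sit better next to the small O2 than next to C6 with its acetyl group. The forecaster expected that the substituted carbon at oxygen path would have the lower barrier.

Here the level is ωB97M-V/def2-TZVP//B3LYP-D3(BJ)/def2-SVP in the gas phase, energies are told in electronic energy and a barrier is measured from the separated molecules, save where something else is named. The blind forecast that the substituted carbon at oxygen path would have the lower barrier does not hold: the barrier in electronic energy above the separated molecules at ωB97M-V/def2-TZVP//B3LYP-D3(BJ)/def2-SVP in the gas phase on the substituted carbon at oxygen path, 11.4 kcal/mol, and that on the substituted carbon at carbon path, 11.5 kcal/mol, are about the same. The barrier in electronic energy above the separated molecules at ωB97M-V/def2-TZVP//B3LYP-D3(BJ)/def2-SVP in the gas phase of the substituted carbon at carbon path and that of the substituted carbon at oxygen path lie 0.1 kcal/mol apart, which counts as about the same. The substituted carbon at oxygen path and the substituted carbon at carbon path lie too close to name a winner.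

The next question concerns the shape of the two saddle points. The bond orders are of Wiberg's kind, in the IAO basis, at B3LYP-D3(BJ)/def2-SVP. In both, the reacting atoms form a ring of five atoms, and the arrangement of the carbonyl group on C6 is s-trans. The optimised structure has C6-C5 at 2.24 Å and O2-C4 at 2.03 Å at the transition state of the substituted carbon at carbon path. The other saddle point shows C6-C4 at 2.15 Å and O2-C5 at 2.12 Å at the transition state of the substituted carbon at oxygen path.

How far along are the forming bonds? The mean share of their change in bond order that the two forming bonds have made at the transition state of the substituted carbon at oxygen path, 32%, and that at the transition state of the substituted carbon at carbon path, 33%, are about the same. The transition state is early in both paths.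

How evenly do the two forming bonds move on each path? At the transition state of the substituted carbon at carbon path, O2-C4 and C6-C5 are about equally far along. The synchronicity at the transition state of the substituted carbon at carbon path, 0.97, is larger than that at the transition state of the substituted carbon at oxygen path, 0.89.

What do the two products come to, once the rings are closed? The reaction energy in electronic energy between the separate, relaxed molecules of the two sides at ωB97M-V/def2-TZVP//B3LYP-D3(BJ)/def2-SVP in the gas phase on the substituted carbon at oxygen path, -52.0 kcal/mol, is lower than that on the substituted carbon at carbon path, -49.8 kcal/mol.

One pair of numbers remains, the barriers from the geometry calculations themselves. The barrier in electronic energy above the separated molecules at B3LYP-D3(BJ)/def2-SVP in the gas phase on the substituted carbon at oxygen path, 7.4 kcal/mol, and that on the substituted carbon at carbon path, 6.5 kcal/mol, are about the same.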